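The bonds to make in `CC[C:1]#[N+:5][CH2-:4].Clc1cccc([C:6]#[N:9])c1>>CC[C:1]1=[N:5][CH2:4][N:9]=[C:6]1c1cccc(Cl)c1` are C1-C6 and C4-N9, and no bond breaks as drawn. As drawn, from left to right, this step is a 1,3-dipolar cycloaddition of a nitrile ylide to a nitrile. C1 carries the ethyl group of the ylide, N5 stands next to it, and C4 is the methylene end. C6 and N9 are the two atoms of the cyano group, with C6 attached to the chlorinated ring. C1-N5 and C6-N9 are each drawn triple on the left and double on the right.

What has to be known before anyone quotes a barrier for this step? Which kind of energy is meant, and how far does the figure move from one kind to the next? From which zero is it counted: the two molecules apart, or the two molecules already in contact? The starting convention needs stating: what follows is electronic energy at ωB97M-V/def2-TZVP on geometries from B3LYP-D3(BJ)/def2-SVP in the gas phase wherever nothing else is named, with each barrier counted from the separated molecules. On that footing the saddle point carries a barrier in electronic energy above the separated molecules at ωB97M-V/def2-TZVP//B3LYP-D3(BJ)/def2-SVP in the gas phase that comes to 6.3 kcal/mol.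

A bare electronic energy holds no vibrations. What happens once zero-point motion enters? With it, the calculation has a barrier in electronic energy with zero-point energy above the separated molecules at ωB97M-V/def2-TZVP//B3LYP-D3(BJ)/def2-SVP in the gas phase that comes to 7.3 kcal/mol. What about heat content? The enthalpy column brings a barrier in enthalpy above the separated molecules at ωB97M-V/def2-TZVP//B3LYP-D3(BJ)/def2-SVP in the gas phase that comes to 7.0 kcal/mol. Free energy is the next kind to test, and its harmonic form gives a barrier in free energy (harmonic, 1 atm) above the separated molecules at ωB97M-V/def2-TZVP//B3LYP-D3(BJ)/def2-SVP in the gas phase that comes to 19.3 kcal/mol. How much hangs on the treatment of the low modes? The scheme after Grimme yields a barrier in free energy (low modes after Grimme, 1 atm) above the separated molecules at ωB97M-V/def2-TZVP//B3LYP-D3(BJ)/def2-SVP in the gas phase that comes to 20.7 kcal/mol.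

One choice remains open for a free energy. A standard state names the reference amount of each species at which its free energy is reckoned: a gas pressure for gases, a molar concentration for dissolved molecules. With the molar reference, the harmonic form yields a barrier in free energy (harmonic, 1 M) above the separated molecules at ωB97M-V/def2-TZVP//B3LYP-D3(BJ)/def2-SVP in the gas phase that comes to 17.4 kcal/mol. The scheme after Grimme, on that same reference, arrives at a barrier in free energy (low modes after Grimme, 1 M) above the separated molecules at ωB97M-V/def2-TZVP//B3LYP-D3(BJ)/def2-SVP in the gas phase that comes to 18.8 kcal/mol.

Every figure so far starts from molecules apart. What if the count starts from the pair in contact? From that complex there stands a barrier in electronic energy above the complex of the two partners at ωB97M-V/def2-TZVP//B3LYP-D3(BJ)/def2-SVP in the gas phase that comes to 11.8 kcal/mol. The free-energy count on the same zero, with the Grimme scheme and the molar reference, stands at a barrier in free energy (low modes after Grimme, 1 M) above the complex of the two partners at ωB97M-V/def2-TZVP//B3LYP-D3(BJ)/def2-SVP in the gas phase that comes to 13.0 kcal/mol. How far apart do the two zeros lie? Here a separate comparison is needed: counted from the complex of the two partners the barrier in electronic energy at B3LYP-D3(BJ)/def2-SVP in the gas phase is 7.9 kcal/mol higher than counted from the separated molecules. Keep basis-set superposition in mind: with a double-zeta basis, partners that sit close use each other's basis functions, so the complex and the saddle point both come out a few kcal/mol too low relative to the separated molecules.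

Where does the step lead? The new ring in the product has five atoms. The step shows a reaction energy in electronic energy between the minima at the two ends of the path at B3LYP-D3(BJ)/def2-SVP in the gas phase that comes to -55.4 kcal/mol. The path ends with a reaction energy in electronic energy between the minima at the two ends of the path at ωB97M-V/def2-TZVP//B3LYP-D3(BJ)/def2-SVP in the gas phase that comes to -60.8 kcal/mol.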